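Let us start with what is drawn. The four-carbon chain of `CC(=O)O/[CH:2]=[CH:6]/[CH:5]=[CH:7]/C` runs C2, C6, C5, C7. C2 bears the oxygen of an acetoxy group, and C7 bears a methyl group. In `O=C(C(F)(F)F)[CH:4]=[CH2:3]` the alkene is C3 and C4. C3 is a bare methylene end, and C4 carries the trifluoroacetyl group. To reach `CC(=O)O[C@H:2]1[CH:6]=[CH:5][C@@H:7](C)[C@H:4](C(=O)C(F)(F)F)[CH2:3]1`, C7-C4 forms and C2-C3 forms. C7-C5 drops to a single bond, C6-C2 drops to a single bond, C4-C3 drops to a single bond, and C5-C6 rises to a double bond. At the saddle point the reacting atoms form a ring of six atoms, and its shape is exo, with the trifluoroacetyl carbonyl s-cis to the C4-C3 double bond.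

What would one say of the barrier from the drawing alone? The forecaster reasoned that the trifluoroacetyl group makes the alkene electron-poor. It reasoned that the ester oxygen and the methyl group push electron density into the four-carbon chain, so the electronic match should be good. The forecaster judged that this orientation of the two partners is not the one the frontier orbitals would prefer, so the barrier should be pushed up somewhat. For the reaction energy, the forecaster argued that trading two pi bonds for two sigma bonds should release much energy. It thought that the neighbouring methyl and trifluoroacetyl groups would take back a small part.

Now we need a convention: what follows is electronic energy at ωB97M-V/def2-TZVP on geometries from B3LYP-D3(BJ)/def2-SVP in the gas phase wherever nothing else is named, with each barrier counted from the separated molecules. For this saddle point we write on the board a barrier of 15.8 kcal/mol in electronic energy above the separated molecules at ωB97M-V/def2-TZVP//B3LYP-D3(BJ)/def2-SVP in the gas phase. The blind forecast of 14.0 kcal/mol for the barrier in electronic energy above the separated molecules at ωB97M-V/def2-TZVP//B3LYP-D3(BJ)/def2-SVP in the gas phase came out 1.8 kcal/mol too low, which counts as a hit. On the product side, the blind forecast of -38.0 kcal/mol for the reaction energy in electronic energy between the separate, relaxed molecules of the two sides at ωB97M-V/def2-TZVP//B3LYP-D3(BJ)/def2-SVP in the gas phase came out 9.0 kcal/mol too high.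

The same saddle point carries other numbers. With the vibrations at their lowest level counted in, we have a barrier of 17.6 kcal/mol in electronic energy with zero-point energy above the separated molecules at ωB97M-V/def2-TZVP//B3LYP-D3(BJ)/def2-SVP in the gas phase. The enthalpy of activation is the heat content of the saddle point minus that of the starting molecules, thermal terms included. Here it appears as a barrier of 16.8 kcal/mol in enthalpy above the separated molecules at ωB97M-V/def2-TZVP//B3LYP-D3(BJ)/def2-SVP in the gas phase. Next on the board is a barrier of 32.1 kcal/mol in free energy (harmonic, 1 atm) above the separated molecules at ωB97M-V/def2-TZVP//B3LYP-D3(BJ)/def2-SVP in the gas phase. Treating the soft vibrations differently, we get a barrier of 32.6 kcal/mol in free energy (low modes after Grimme, 1 atm) above the separated molecules at ωB97M-V/def2-TZVP//B3LYP-D3(BJ)/def2-SVP in the gas phase. Changing the standard state, we get a barrier of 30.2 kcal/mol in free energy (harmonic, 1 M) above the separated molecules at ωB97M-V/def2-TZVP//B3LYP-D3(BJ)/def2-SVP in the gas phase.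

Then the method: keeping the structures of the saddle point and of the minima on both sides as B3LYP-D3(BJ)/def2-SVP gave them, the barrier in electronic energy above the separated molecules in the gas phase is 7.5 kcal/mol at B3LYP-D3(BJ)/def2-SVP, 12.3 kcal/mol at M06-2X/6-311+G(d,p), 10.6 kcal/mol at M06-2X/6-31G(d), 10.1 kcal/mol at PBE0-D3(BJ)/def2-TZVP and 15.8 kcal/mol at ωB97M-V/def2-TZVP. Last, the surroundings: going from the gas phase to the SMD (solvation model based on density) continuum model of toluene at B3LYP-D3(BJ)/def2-SVP, in electronic energy, moves the barrier, counted from the separated molecules, by 0.7 kcal/mol, which counts as about the same, and going from the gas phase to the SMD (solvation model based on density) continuum model of acetonitrile at B3LYP-D3(BJ)/def2-SVP, in electronic energy, moves the barrier, counted from the separated molecules, by 0.4 kcal/mol, which counts as about the same.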